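`CO/[CH:4]=[CH:6]/[O:5][CH2:7][C:3]#[CH:2]>>CO[C@H:4]([CH:2]=[C:3]=[CH2:7])[CH:6]=[O:5]`

`CCOC(=O)/[CH:4]=[CH:6]/[O:5][CH2:7][C:3]#[CH:2]>>CCOC(=O)[C@H:4]([CH:2]=[C:3]=[CH2:7])[CH:6]=[O:5]`

Read from left to right, both reactions drawn here are of one class: each is a propargyl Claisen-type [3,3]-sigmatropic rearrangement to an allene.

Same in both: a propargyl group on oxygen, with the methylene carbon C7 attached to O5 and the alkyne C3-C2 ending in the terminal carbon C2. O5 also carries the alkene carbon C6, which is double-bonded to C4. Each reactant is a propargyl vinyl ether, and the reacting chain runs C2, C3, C7, O5, C6, C4. For the methoxy member and the ethoxycarbonyl member alike, C4-C2 forms and O5-C7 breaks, and the reacting atoms form a ring of six atoms at the transition state. As drawn, C6-O5 rises to a double bond, C4-C6 drops to a single bond, C7-C3 rises to a double bond, and C3-C2 is triple in the reactant and double in the product. The one change is the group on C4: a methoxy group in the methoxy member, an ester group attached through its carbonyl carbon in the ethoxycarbonyl member. That group stands directly on an atom that gets a new bond. Each product is an aldehyde, with C6 as its carbonyl carbon and O5 as its oxygen. C4 holds C6, a hydrogen, the changed group and the allene running C2, C3, C7.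

The numbers compared are electronic energies at B3LYP-D3(BJ)/def2-SVP; the energies in both media rest on the geometries optimised in the gas phase; the two barriers have one kind of zero: the reactant at its lowest located minimum; a gap is called only where it is larger than 1.0 kcal/mol.

The barriers in the gas phase are 23.7 kcal/mol for the methoxy member and 30.2 kcal/mol for the ethoxycarbonyl member: the methoxy member has the lower one, by 6.5 kcal/mol.

For the methoxy member the barrier in a conductor-like polarizable continuum model of acetonitrile is 24.2 kcal/mol, for the ethoxycarbonyl member it is 30.6 kcal/mol: the two lie 6.4 kcal/mol apart, and the methoxy member has the lower barrier.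

Set against the gas phase, the conductor-like model of acetonitrile moves the methoxy member's barrier by +0.5 kcal/mol and the ethoxycarbonyl member's by +0.4 kcal/mol; taken as the ethoxycarbonyl member's barrier less the methoxy member's, the gap is +6.5 kcal/mol in the gas phase and +6.4 kcal/mol in the conductor-like model of acetonitrile, a move of 0.1 kcal/mol.

Taking the counted pairs of the class together, 79 pairs of 54 reactions, the median size of a barrier's move is 0.5 kcal/mol, that of a gap's move 0.4 kcal/mol; 0.7 kcal/mol or less holds for eight of ten gaps; among the 64 pairs with a called gap in the gas phase the order is the same in the conductor-like model of acetonitrile for 62, the other way round for none and too close to call for 2; this pair is one of those counted.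

As for a further pair of this class, the gap in the gas phase carries over to the conductor-like model of acetonitrile as it is, within 0.7 kcal/mol in eight cases of ten; a single barrier moves further, though by less than twice as much: 0.5 kcal/mol in the median against 0.4 kcal/mol; none of these numbers says how accurate the continuum model is.

With 0.1 kcal/mol, the move of this pair's gap lies within the 0.7 kcal/mol that eight of ten keep; the order of the two holds, with the methoxy member the lower in the gas phase as in the conductor-like model of acetonitrile.

How often such an estimate holds was counted on some computed cases of the class; for further cases it may hold less often.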